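Student: How close can one get to the barrier and the saddle-point geometry of this cycloaddition from the drawings alone?

Let me begin with what the forecaster could see. It had the two drawn reactants, the drawn product, the list of bonds that change, the level and the medium. It saw no energy, no length and no bond order. The reaction is `Cl[c:9]1o[cH:7][cH:5][cH:4]1.C/[CH:3]=[CH:1]/C#N>>C[C@@H:3]1[C@@:9]2(Cl)O[C@H:7]([CH:5]=[CH:4]2)[C@H:1]1C#N`, and partner A is `Cl[c:9]1[cH:4][cH:5][cH:7]o1`, which bears C4, C5, C7 and C9, and partner B is `C/[CH:3]=[CH:1]/C#N`, which bears C1 and C3. In the drawing, C9 carries the chlorine and C7 a hydrogen, and both are joined to the ring oxygen. C3 carries the methyl group and C1 the cyano group. C9-C3 forms and C7-C1 forms, so a new ring closes and the oxygen becomes a bridge over it. The approach under study is the exo one.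

Now the reasoning. The forecaster noted that C9 and C3, the two carbons of one forming bond, are both substituted. It reasoned that the chlorine on C9 and the methyl group on C3 would get in the way of that contact. The bond C9-C3 should therefore be the longer one at the saddle point, in the forecaster's view. The forecaster thought that C7-C1 would be the shorter one, since it joins a furan carbon bearing only hydrogen to the carbon with the cyano group. On the barrier, the forecaster argued that the furan ring would give up its cyclic stabilisation as the bonds form. It reasoned that the methyl group would feed electrons into the alkene and make it a slower partner. The forecaster expected these effects, with the exo approach, to push the barrier upward. The forecaster judged that the reaction would release little energy and that both bonds would be partly made at the saddle point, so it expected a central transition state.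

Then the calculation, beginning with geometry. The optimised saddle point has C9-C3 measuring 2.01 Å at the transition state. On this length, the forecast of 2.30 Å for C9-C3 came out 0.29 Å too long. The other contact appears as C7-C1 measuring 2.25 Å. The forecast of 2.15 Å for C7-C1 came out 0.10 Å too short, which counts as a hit. The guess that C9-C3 would be the longer bond and C7-C1 the shorter did not hold.

For the height of the climb a convention is needed: what follows is electronic energy at ωB97X-D/def2-TZVP on geometries from B3LYP-D3(BJ)/def2-SVP in the gas phase wherever nothing else is named, with each barrier counted from the separated molecules. The calculation finds a barrier in electronic energy above the separated molecules at ωB97X-D/def2-TZVP//B3LYP-D3(BJ)/def2-SVP in the gas phase that comes to 23.7 kcal/mol. Against that value, the blind forecast of 23.5 kcal/mol for the barrier in electronic energy above the separated molecules at ωB97X-D/def2-TZVP//B3LYP-D3(BJ)/def2-SVP in the gas phase came out 0.2 kcal/mol too low, which counts as a hit.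

What remains is how far the bonds have come, and here by bond order is meant the Wiberg bond order in the IAO basis, at B3LYP-D3(BJ)/def2-SVP. In these terms C9-C3 has covered 52% of the way to its product bond order at the transition state, and C7-C1 has covered 38% of the way to its product bond order. On average the two forming bonds stand at 45% of their change in bond order. As to where the saddle point lies along the path, the blind forecast that the transition state would be central holds: the saddle point is central.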